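`Fc1ccccc1[C:3]([CH:1]=[C:4]=[O:2])=[O:10].[CH:8]#[CH:7]>>Fc1ccccc1-[c:3]1[cH:1][c:4](=[O:2])[cH:7][cH:8][o:10]1`

`CC(=O)OC[C:3](=[O:10])[CH:1]=[C:4]=[O:2].[CH:8]#[CH:7]>>CC(=O)OC[c:3]1[o:10][cH:8][cH:7][c:4](=[O:2])[cH:1]1`

The two reactions shown share their class: either one, taken from left to right as drawn, is a [4+2] cycloaddition of an alpha-oxoketene with an alkyne to a 4H-pyran-4-one.

Both reactions have ethyne on the left-hand side, its C7 and C8 joined by a triple bond, and the same chain in the partner molecule: O10 double-bonded to C3, C3 singly bonded to C1, C1 double-bonded to C4, and C4 double-bonded to O2. The right-hand side of each reaction is a single molecule, a six-membered ring of five carbon atoms and one oxygen atom. The ring runs from O10 through C3, C1, C4 and C7 to C8, which closes back onto O10, and O2 stands outside the ring on C4. Two bonds are new on the right-hand side, O10-C8 and C4-C7. None of the bonds on the left-hand side is gone outright, and four change as drawn: C3-C1 rises to a double bond, O10-C3 drops to a single bond, C1-C4 drops to a single bond, and C8-C7 drops to a double bond. The one group that differs is the substituent on C3. In the 2-fluorophenyl member it is a benzene ring bonded to C3 through one ring carbon, with fluorine on the neighbouring ring carbon; in the acetoxymethyl member it is a methylene carbon bonded to C3 and carrying an acetoxy group. On both sides the group sits directly on C3, an atom whose bonds change, and C3 is next to O10, one end of the new bond O10-C8.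

The reaction energies compared come from the single level B3LYP-D3(BJ)/def2-SVP, for the gas phase; both reaction energies are defined alike: the difference between the separate, relaxed molecules of the two sides, with the left-hand side subtracted; a difference of 1.0 kcal/mol or less is too close to call; above that, the lower reaction energy is the more negative or less positive one; reactants and products keep the structures optimised at B3LYP-D3(BJ)/def2-SVP, where their harmonic frequencies are computed as well; the conditions behind a free energy are an ideal gas at 1 atm for each molecule, and 298.15 K; two molecules end as one in both reactions: translation and rotation are given up for vibration, a loss of entropy that the free energy counts and the electronic energy does not.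

In electronic energy, -63.4 kcal/mol is computed as the reaction energy of the 2-fluorophenyl member, -61.4 kcal/mol as that of the acetoxymethyl member: a difference of 2.0 kcal/mol, and the 2-fluorophenyl member lies lower.

In free energy the 2-fluorophenyl member shows a reaction energy of -45.8 kcal/mol, the acetoxymethyl member one of -44.1 kcal/mol; the difference comes to 1.7 kcal/mol, and the lower value belongs to the 2-fluorophenyl member.

Subtracting the 2-fluorophenyl member's reaction energy from the acetoxymethyl member's gives the energy of a formal exchange: the acetoxymethyl member's reaction forwards, the 2-fluorophenyl member's backwards.

As the kind of energy changes, the 2-fluorophenyl member's reaction energy shifts by +17.6 kcal/mol, the acetoxymethyl member's by +17.3 kcal/mol; the difference reads +2.0 kcal/mol in electronic energy and +1.7 kcal/mol in free energy and so changes by 0.3 kcal/mol.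

From 231 reactions of this class 335 pairs were formed and counted: this change of the kind of energy shifts a reaction energy by 18.8 kcal/mol and the difference within a pair by 0.5 kcal/mol, median sizes; in eight pairs out of ten the difference changes by at most 1.1 kcal/mol; a lower member can be named in electronic energy in 218 pairs: in free energy the same member is lower in 202, the other in none, and the call is too close in 16; this pair is one of the pairs counted for the class.

If a pair is a new one of this class, take the difference in free energy to be its value in electronic energy: within 1.1 kcal/mol of that value eight times out of ten; of the 218 ranked pairs the ranking survives in 202; one reaction energy alone shifts by 18.8 kcal/mol in the median, at least double the 0.5 kcal/mol of a difference; agreement between the two settings is counted; the accuracy of the harmonic treatment is a separate matter.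

In this pair the difference changes by 0.3 kcal/mol, within the rule's 1.1 kcal/mol; in electronic energy as in free energy, the lower reaction energy belongs to the 2-fluorophenyl member.

How often such an estimate holds was counted on some computed cases of the class; for further cases it may hold less often.

On the same geometries the more reliable ωB97M-V/def2-TZVP gives electronic reaction energies of -56.3 kcal/mol for the 2-fluorophenyl member and -56.4 kcal/mol for the acetoxymethyl member. By those values the two reaction energies are too close to rank. In free energy, by the same corrections as above, they become -38.7 kcal/mol for the 2-fluorophenyl member and -39.1 kcal/mol for the acetoxymethyl member, so there the two reaction energies are too close to rank.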